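`[Au+:4]<-1(<-[C:5]2N(C)C(C)=C(N2C)C)<-[C:3](#[C:2]1C)c1cc(ccc1[NH2:1])S(=O)(=O)Nc1noc2CCCCc12`

Next to the gold atom Au4 sit the ring carbon C5 and the alkyne carbons C3 and C2, with a methyl group on C2 and an aromatic ring on C3. That aromatic ring carries the amino nitrogen N1 on the carbon beside the alkyne, and a sulfonamide further round. The step reads: `[Au+:4]<-1(<-[C:5]2N(C)C(C)=C(N2C)C)<-[C:3](#[C:2]1C)c1cc(ccc1[NH2:1])S(=O)(=O)Nc1noc2CCCCc12>>[Au:4](<-[C:5]1N(C(C)=C(N1C)C)C)[C:3]1=[C:2](C)[NH2+:1]c2c1cc(cc2)S(=O)(Nc1c2c(CCCC2)on1)=O`

The ligands on Au4 at the start include a tetramethyl imidazolylidene carbene. What happens here is the closure of a five-membered ring by a neighbouring heteroatom on a gold-bound alkyne. As drawn, C2-N1 forms while Au4-C2 breaks. The source of both geometries and energies is a neural network potential named OrbMol v2. The system is a cation with one charge, taken without a counterion.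

The forecaster saw the structures, the type of step, the method and a remark on the start, and no number. The forecaster took the carbene as a strong donor that tempered the pull of the metal on the alkyne, while the cation stayed electrophilic enough to activate the triple bond. Gold was thought to slip toward C3, with positive charge better carried at C2, the carbon bearing the methyl group, and this polarisation was taken to suit attack at C2, though that ranking of the carbons is probably mistaken, as the amino-bearing ring should stabilise positive charge better at C3. It judged N1 a weak nucleophile, its lone pair shared with the ring and drained further by the sulfonyl group para to it. It reasoned that the rigid arene also held N1 at a poor angle and that the alkyne had to bend strongly before overlap developed, which pointed to a moderate barrier. The forecaster counted the new carbon-nitrogen bond and a strong gold-vinyl bond at C3 as gains, set against charge localised on an ammonium-like nitrogen with no base to relieve it, lost aryl conjugation and the surrendered gold-alkyne hold, and it judged the balance mildly downhill. From a modestly exothermic step with a demanding geometry it expected a saddle point central to slightly early, with gold largely slid onto C3 and the new bond still well stretched.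

The calculated path opens with the forming bond. C2-N1 moves from 2.31 Å in the transition state to 1.52 Å at the end. On C2-N1 in the transition structure the forecaster offered 1.98 Å, which is 0.33 Å too short. At the transition state Au4-C2 comes to 2.80 Å; it is 2.28 Å at the start and 3.07 Å at the end. The forecast of 2.70 Å for Au4-C2 in the transition structure was 0.10 Å too short. At the transition state Au4-C3 comes to 2.09 Å; it is 2.27 Å at the start and 2.05 Å at the end. The angle Au4-C3-C2 goes from 75° at the start to 111° in the transition structure and to 129° at the end. C3-C2 moves from 1.23 Å at the start to 1.26 Å at the saddle and to 1.34 Å at the end. The angle C5-Au4-C3 moves from 172° at the saddle to 177° at the end. In the drawing of the end, N1 carries its hydrogens and the positive charge, and C3-C2 sits in the new ring.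

OrbMol v2 was fitted to ωB97M-V/def2-TZVPD, and a small network trained at that level on similar steps corrected its electronic energies. The energy profile follows. The measure is gas-phase electronic energy, from the starting form. The path takes a climb of 18.3 kcal/mol to the saddle point. A single initial conformer stands behind the barrier. For the barrier the forecast came to 16.0 kcal/mol, 2.3 kcal/mol too low. The step ends 1.3 kcal/mol below its start. Seen from the end, the profile holds a barrier of 19.6 kcal/mol for the way back. Zero-point energy is left out of the electronic energies. The guess for the end minus the start, -5.0 kcal/mol, lay 3.7 kcal/mol too low.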